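Which bonds have to be made and which broken, atom by atom, in this reaction: `CC[N+:6](=[CH2:5])[O-:1].CN(C)C(=O)[C:3]#[N:9]>>CC[N:6]1[CH2:5][N:9]=[C:3](C(=O)N(C)C)[O:1]1`? The step drawn here, read from left to right, is a 1,3-dipolar cycloaddition of a nitrone to a nitrile.

The two bonds to make are C5-N9 and O1-C3. And what has to be broken? As drawn, no bond is cut through: C5-N6 drops to a single bond, and N9-C3 drops from a triple to a double bond.

What are you looking at in the two molecules? The nitrone, `CC[N+:6](=[CH2:5])[O-:1]`, carries an ethyl group on N6. That nitrogen has a formal positive charge, a double bond to the methylene carbon C5 and a single bond to O1, and O1 has a formal negative charge. C5 bears two hydrogens. The nitrile, `CN(C)C(=O)[C:3]#[N:9]`, holds its cyano group in C3 and N9. C3 bears the dimethylamide group through the carbonyl carbon, and N9 is a terminal atom with no substituent.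

Which end goes to which? You pair the methylene carbon C5 with the nitrile nitrogen N9, and the oxygen O1 with the nitrile carbon C3. At the saddle point the reacting atoms form a ring of five atoms: O1, N6, C5, N9 and C3.

And what do you have at the end? The product, `CC[N:6]1[CH2:5][N:9]=[C:3](C(=O)N(C)C)[O:1]1`, is a neutral five-membered ring with no formal charges left. C3 now bears O1, the dimethylamide group and a double bond to N9; C5 links N6 and N9; N6 carries the ethyl group.

The geometries come from B3LYP-D3(BJ)/def2-SVP; the barriers, electronic energies in the gas phase, count from the separated molecules. This step's barrier is 5.4 kcal/mol at B3LYP-D3(BJ)/def2-SVP and 10.9 kcal/mol at B3LYP-D3(BJ)/def2-TZVP: it moves by +5.5 kcal/mol. Its class, 51 steps computed alike, has a median of +4.9 kcal/mol for that change, with eight of ten from +4.2 kcal/mol to +5.5 kcal/mol: this step lies at the upper edge of that span. For a next step of this class computed alike: add the class's median to the barrier at B3LYP-D3(BJ)/def2-SVP and allow for 0.7 kcal/mol: in eight of ten or more of these steps the sum lay that near the barrier at B3LYP-D3(BJ)/def2-TZVP. On this step itself 5.4 kcal/mol with the median added gives 10.3 kcal/mol, 0.6 kcal/mol from the 10.9 kcal/mol at B3LYP-D3(BJ)/def2-TZVP: within that allowance; with nothing added the two barriers lie 5.5 kcal/mol apart; this step is itself among the 51 steps counted.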